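`COC[C:3]1([C:2](=O)[N:9]=[N+:5]=[N-:1])CC1>>COC[C:3]1([N:9]=[C:2]=O)CC1.[N:5]#[N:1]` is the methoxymethyl member, `COC(OC)[C:3]1([C:2](=O)[N:9]=[N+:5]=[N-:1])CC1>>COC(OC)[C:3]1([N:9]=[C:2]=O)CC1.[N:5]#[N:1]` the dimethoxymethyl member. The two reactions shown share their class: either one, taken from left to right as drawn, is a Curtius rearrangement.

Single change between the two: the group on C3 carries one methoxy group in the methoxymethyl member and two in the dimethoxymethyl member, both on the carbon bonded to C3. Left-hand side of each member: one molecule, a cyclopropane whose ring carbon C3 bears that group and the acyl azide chain, with C2 carrying the carbonyl oxygen and bonded to N9, then N9 to N5 to N1. Right-hand side: two molecules, an isocyanate on that same ring carbon, running N9 to C2 to oxygen, and free dinitrogen made of N5 and N1. The bond changes are the same in both members. New on the right: C3-N9. Gone from the left: C3-C2 and N9-N5. C2-N9, single on the left, is double on the right; N5-N1, double on the left, is triple on the right. Placing of the changed group: on both sides it stands on C3, an atom whose bonds change, and the methoxy group that tells the members apart sits on the carbon next to C3.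

Right-hand side less left-hand side, taken between the separate, relaxed molecules of the two sides: that is either member's reaction energy; gas phase and electronic energy are common to the four reaction energies; the same structures, those optimised at B3LYP-D3(BJ)/def2-SVP, are used at both levels; reaction energies are ranked with their signs, the more negative being the lower, and not ranked at 1.0 kcal/mol or less apart. At M06-2X/def2-TZVP, -50.2 kcal/mol is computed as the reaction energy of the methoxymethyl member, -52.0 kcal/mol as that of the dimethoxymethyl member: a difference of 1.8 kcal/mol, and the dimethoxymethyl member lies lower. At ωB97M-V/def2-TZVP the methoxymethyl member shows a reaction energy of -51.2 kcal/mol, the dimethoxymethyl member one of -52.6 kcal/mol: a difference of 1.4 kcal/mol, and the dimethoxymethyl member lies lower. The difference, the dimethoxymethyl member's reaction energy less the methoxymethyl member's, is itself a reaction energy: that of a formal exchange, the dimethoxymethyl member's reaction run forwards and the methoxymethyl member's run backwards. The step from M06-2X/def2-TZVP to ωB97M-V/def2-TZVP changes the reaction energy of the methoxymethyl member by -1.0 kcal/mol and that of the dimethoxymethyl member by -0.6 kcal/mol: the difference goes from -1.8 kcal/mol to -1.4 kcal/mol, a change of 0.4 kcal/mol. For 297 counted pairs from 203 reactions of the class, one reaction energy shifts by 0.2 kcal/mol and a pair's difference by 0.1 kcal/mol (median sizes); in eight pairs out of ten the difference changes by 0.3 kcal/mol at most; for the 143 pairs that can be ranked at M06-2X/def2-TZVP, the ranking at ωB97M-V/def2-TZVP is the same in 138, reversed in none and too close to call in 5; this pair is one of the pairs counted for the class. If a further pair from the class is to be judged, take the difference as it stands at M06-2X/def2-TZVP and use that value at ωB97M-V/def2-TZVP: eight pairs out of ten stay within 0.3 kcal/mol; of the 143 ranked pairs the ranking survives in 138; for a single reaction energy the median shift is 0.2 kcal/mol: at least twice a difference's 0.1 kcal/mol; what is measured is the change of level, not the error of either level. This pair's own difference changes by 0.4 kcal/mol between the two settings, outside the rule's 0.3 kcal/mol; the ranking is the same both times: the dimethoxymethyl member lies lower at M06-2X/def2-TZVP and at ωB97M-V/def2-TZVP.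

How often such an estimate holds was counted on some computed cases of the class; for further cases it may hold less often.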